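`N#CC[N:5]=[N+:6]=[N-:7].COC[C:9]#[CH:3]`

Two bonds have to be made, N5-C3 and N7-C9, and none is marked as breaking. That much can be read from the drawings, and it is worth checking against them atom by atom. The azide `N#CC[N:5]=[N+:6]=[N-:7]` carries a cyanomethyl group on N5; N6 is the central nitrogen with the formal positive charge, and N7 is the terminal nitrogen with the formal negative charge. The alkyne `COC[C:9]#[CH:3]` has a hydrogen on C3 and a methoxymethyl group on C9. In the product `COC[c:9]1[n:7][n:6][n:5](CC#N)[cH:3]1` the three nitrogens and the two carbons sit in a five-membered ring, with the methoxymethyl group on the carbon next to N7 and the cyanomethyl group still on N5. The triple bond C3-C9 drops to a ring bond of the drawn triazole, and the link N6-N7 is kept inside that ring.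

What has to be known now? How high is the climb? Where on the path does the transition state lie? How far has each of the two new bonds come there? And does the path pass through one stage or through several?

None of these can be asked properly until the terms are fixed. For the energies, the level is B3LYP-D3(BJ)/def2-SVP in the gas phase and the energies are given in electronic energy, unless something else is named; a barrier is counted from the complex of the two partners. For the bonds, the bond orders are of Wiberg's kind, in the IAO basis.

The place to begin looking is the pair of gaps between the ends of the azide and the two alkyne carbons, close to the top of the climb: at 26% of the stretch of the path in which the bonds change the electronic energy at B3LYP-D3(BJ)/def2-SVP in the gas phase is 17.6 kcal/mol above the complex of the two partners, with N5-C3 at 2.25 Å (bond order 0.23), N7-C9 at 2.23 Å (0.24).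

Is that point the summit itself, or does the summit lie somewhere else on the stretch? In the calculation, the transition state comes at 30% of the stretch of the path in which the bonds change. A position on the stretch is one thing; what do the bonds themselves say about it? Judged by how far the bond changes have come, the transition state is early.

Next, the question of the two ends of the azide. N5 bears a carbon substituent and N7 bears none; C3 bears hydrogen and C9 a methoxymethyl group. The drawing is unsymmetrical at both contacts. Does the saddle point show this? The computed bond orders say that at the transition state, N7-C9 and N5-C3 are about equally far along.

As to the shape of the profile, the path runs in one stage.

Now the height. The optimised saddle point stands for a 17.7 kcal/mol barrier in electronic energy above the complex of the two partners at B3LYP-D3(BJ)/def2-SVP in the gas phase. One method alone is thin evidence for a number of this kind, and a second treatment on the same geometry yields a 21.9 kcal/mol barrier in electronic energy above the complex of the two partners at ωB97M-V/def2-TZVP//B3LYP-D3(BJ)/def2-SVP in the gas phase.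

What remains is the product end. There the things to look at are the same two contacts, now as ring bonds, and the energy that goes with them: at 98% of the stretch of the path in which the bonds change the electronic energy at B3LYP-D3(BJ)/def2-SVP in the gas phase is 50.8 kcal/mol below the complex of the two partners, with N5-C3 at 1.43 Å (bond order 1.18), N7-C9 at 1.39 Å (1.26).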